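`N#CC/[CH:4]=[CH:7]/[CH2:2][B:9](Cl)Cl>>N#CC[C@H:4]([CH:7]=[CH2:2])[B:9](Cl)Cl`

`Fc1cc(F)cc(/[CH:4]=[CH:7]/[CH2:2][B:9](Cl)Cl)c1>>Fc1cc(F)cc([C@H:4]([CH:7]=[CH2:2])[B:9](Cl)Cl)c1`

Read from left to right, both reactions drawn here are of one class: each is a 1,3-borotropic shift of an allylboron compound.

Both reactions share one reacting frame, the three-carbon chain C2, C7 and C4 with a dichloroboryl group on its end. In each reactant, boron atom B9 carries two chlorine atoms and is bonded to the methylene carbon C2. C2 is joined by a single bond to C7, and C7 is joined by a double bond to C4. The bond changes are the same in the cyanomethyl member and the 3,5-difluorophenyl member: B9-C4 forms and B9-C2 breaks. C2-C7 rises to a double bond, and C7-C4 drops to a single bond. Boron thus passes to the opposite end of the chain, still carrying both chlorine atoms.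

The one group that is changed stands on C4, the atom that takes up the new bond to B9. In the cyanomethyl member, C4 carries a methylene unit bearing a cyano group. In the 3,5-difluorophenyl member, C4 is bonded directly to a benzene ring with fluorine atoms at its two meta positions. Each product is an isomer of its reactant: C4 now bears B9, one hydrogen, C7 and the varied group, and C7 and C2 form a terminal vinyl group.

For either member a barrier is the height above the reactant at its lowest located minimum; the barriers are given in electronic energy, in the gas phase; gaps of 1.0 kcal/mol or less are left uncalled; the energies at both levels rest on the geometries optimised at B3LYP-D3(BJ)/def2-SVP.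

At B3LYP/def2-SVP the calculation gives 27.1 kcal/mol for the cyanomethyl member and 28.8 kcal/mol for the 3,5-difluorophenyl member; the gap is 1.7 kcal/mol, and the lower barrier is the cyanomethyl member's.

The barriers at B3LYP-D3(BJ)/def2-SVP are 24.7 kcal/mol for the cyanomethyl member and 26.2 kcal/mol for the 3,5-difluorophenyl member, a gap of 1.5 kcal/mol with the cyanomethyl member as the lower.

Between B3LYP/def2-SVP and B3LYP-D3(BJ)/def2-SVP the two barriers move by -2.4 kcal/mol (the cyanomethyl member) and -2.6 kcal/mol (the 3,5-difluorophenyl member); the 3,5-difluorophenyl member's barrier less the cyanomethyl member's makes a gap of +1.7 kcal/mol before the change and of +1.5 kcal/mol after, a move of 0.2 kcal/mol.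

Over 130 counted pairs, made of 95 reactions of this class, the same change of level moves a barrier by 2.5 kcal/mol in the median and a pair's gap by 0.6 kcal/mol, sizes without sign; eight of ten gaps move by 1.1 kcal/mol or less; where the gap is called at B3LYP/def2-SVP, in 90 pairs, the order holds at B3LYP-D3(BJ)/def2-SVP in 83, turns in none and is too close to call in 7; this pair is among those counted.

When a further pair of the class is taken up, the gap at B3LYP-D3(BJ)/def2-SVP is estimated as the gap at B3LYP/def2-SVP, plus or minus 1.1 kcal/mol in eight cases of ten; a barrier by itself moves by 2.5 kcal/mol in the median, at least twice as far as a gap (0.6 kcal/mol); what is counted is what the change of level does to a pair's gap, not the error of either level.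

Here the gap moves by 0.2 kcal/mol, which is within the allowance of 1.1 kcal/mol; the cyanomethyl member has the lower barrier at B3LYP/def2-SVP and at B3LYP-D3(BJ)/def2-SVP alike: the order holds.

How often such an estimate holds was counted on some computed cases of the class; for further cases it may hold less often.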